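What sits on the reacting atoms? In `COC(/[CH:9]=[S+:5]/[O-:7])OC`, C9 carries one hydrogen and a dimethoxymethyl group and is doubly bonded to S5. S5 bears the formal positive charge, and its neighbour O7 bears the formal negative charge. In `C[C:4]#[C:2]Br`, a triple bond joins C2, which carries bromine, to C4, which carries a methyl group. The whole change, with its labels, is `COC(OC)/[CH:9]=[S+:5]/[O-:7].C[C:4]#[C:2]Br>>COC(OC)[C@@H:9]1[S:5][O:7][C:4](C)=[C:2]1Br`.

The step drawn here, read from left to right, is a 1,3-dipolar cycloaddition of a sulfine (a thiocarbonyl oxide) to an alkyne.

What has to change? C9-C2 and O7-C4 form as new bonds, and C9-S5 drops to a single bond. C2-C4 is a double bond in the product, `COC(OC)[C@@H:9]1[S:5][O:7][C:4](C)=[C:2]1Br`. That product is a five-membered ring of C9, S5, O7, C4 and C2.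

How high should the climb be, judged from these structures alone? The forecaster reasoned that a sulfine should be a decent dipole but that an alkyne should be a reluctant partner because its triple bond must bend before the new bonds form. It expected the bromine to make C2 the more electrophilic carbon. The forecaster thought that the dimethoxymethyl group on C9 should raise the barrier somewhat.

And how much energy should the step release? The forecaster argued that the step should be strongly downhill because a triple bond is traded for a double bond plus two new sigma bonds. It reasoned that the quenched charge separation should add to that gain. The forecaster expected the gain to be tempered by the weak sulfur-oxygen single bond in the ring and by the lost delocalization of the dipole.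

What would have to be known before trusting a figure for the barrier? A number needs a convention: the level is ωB97M-V/def2-TZVP//B3LYP-D3(BJ)/def2-SVP in the gas phase and the energies are given in electronic energy, unless something else is named; a barrier is counted from the separated molecules. On that footing the calculation gives a 20.3 kcal/mol barrier in electronic energy above the separated molecules at ωB97M-V/def2-TZVP//B3LYP-D3(BJ)/def2-SVP in the gas phase.

The blind forecast of 19.0 kcal/mol for the barrier in electronic energy above the separated molecules at ωB97M-V/def2-TZVP//B3LYP-D3(BJ)/def2-SVP in the gas phase was 1.3 kcal/mol too low, which counts as a hit.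

Does that barrier depend on the method, with the geometries left as they are? With the saddle point and the minima on both sides kept as optimised at B3LYP-D3(BJ)/def2-SVP, the barrier in electronic energy above the separated molecules in the gas phase comes to 9.0 kcal/mol at B3LYP-D3(BJ)/def2-SVP, 20.9 kcal/mol at M06-2X/def2-TZVP, 15.1 kcal/mol at ωB97X-D/def2-SVP, 23.8 kcal/mol at ωB97X-D/def2-TZVP and 20.3 kcal/mol at ωB97M-V/def2-TZVP.

How far does each result stand from the level of the geometry? In electronic energy in the gas phase, the change from B3LYP-D3(BJ)/def2-SVP to M06-2X/def2-TZVP//B3LYP-D3(BJ)/def2-SVP raises the barrier, counted from the separated molecules, by 11.9 kcal/mol. The second functional, with the small basis set, answers the same question: in electronic energy in the gas phase, the change from B3LYP-D3(BJ)/def2-SVP to ωB97X-D/def2-SVP//B3LYP-D3(BJ)/def2-SVP raises the barrier, counted from the separated molecules, by 6.2 kcal/mol. With the large basis set, in electronic energy in the gas phase, the change from B3LYP-D3(BJ)/def2-SVP to ωB97X-D/def2-TZVP//B3LYP-D3(BJ)/def2-SVP raises the barrier, counted from the separated molecules, by 14.8 kcal/mol.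

What does a surrounding continuum do to the barrier? Going from the gas phase to a conductor-like polarizable continuum model of acetonitrile at B3LYP-D3(BJ)/def2-SVP, in electronic energy, raises the barrier, counted from the separated molecules, by 4.0 kcal/mol, and going from the gas phase to the SMD (solvation model based on density) continuum model of acetonitrile at B3LYP-D3(BJ)/def2-SVP, in electronic energy, raises the barrier, counted from the separated molecules, by 3.4 kcal/mol. The second solvent deserves the same question. Going from the gas phase to a conductor-like polarizable continuum model of toluene at B3LYP-D3(BJ)/def2-SVP, in electronic energy, raises the barrier, counted from the separated molecules, by 2.1 kcal/mol, and going from the gas phase to the SMD (solvation model based on density) continuum model of toluene at B3LYP-D3(BJ)/def2-SVP, in electronic energy, raises the barrier, counted from the separated molecules, by 2.0 kcal/mol.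

Where does the step lead? The calculation reports a reaction energy in electronic energy between the separate, relaxed molecules of the two sides at ωB97M-V/def2-TZVP//B3LYP-D3(BJ)/def2-SVP in the gas phase that comes to -61.1 kcal/mol.

The blind forecast of -36.0 kcal/mol for the reaction energy in electronic energy between the separate, relaxed molecules of the two sides at ωB97M-V/def2-TZVP//B3LYP-D3(BJ)/def2-SVP in the gas phase was 25.1 kcal/mol too high.

The path shows a reaction energy in electronic energy between the minima at the two ends of the path at ωB97M-V/def2-TZVP//B3LYP-D3(BJ)/def2-SVP in the gas phase that comes to -56.0 kcal/mol.

The same path has a reaction energy in electronic energy between the minima at the two ends of the path at B3LYP-D3(BJ)/def2-SVP in the gas phase that comes to -64.7 kcal/mol.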